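Start with what you can read off the drawing, `O=[C:10]1[C@@H:4]2[CH:1]=[CH:8][C@:7](C(F)(F)F)([O:2]1)[CH:6]=[C:9]2C(F)(F)F>>O=[C:10]=[O:2].FC(F)(F)[c:7]1[cH:8][cH:1][cH:4][c:9](C(F)(F)F)[cH:6]1`. C7 carries a trifluoromethyl group and the ring oxygen O2. C4 carries a hydrogen and the carbonyl carbon C10, and its neighbour C9 carries another trifluoromethyl group. C10 and O2 form the lactone bridge between C4 and C7. The rest of the ring holds the double bonds C1-C8 and C6-C9. Which bonds must go? C4-C10 and C7-O2 break, and C10 leaves with O2 as carbon dioxide.

The step drawn here, read from left to right, is a retro-Diels-Alder loss of carbon dioxide from the bicyclic adduct of a 2-pyrone and an alkyne.

What would you expect from these structures? The forecaster reasoned that both fragments would be strongly stabilized. It concluded that the driving force would be large. A step with that driving force should have its transition state close to the reactant, in an early position on the path. The forecaster judged the two breaking bonds to be unequal. It reasoned that C7-O2 would be weaker and more polarizable than C4-C10. It argued that O2 could take negative charge spread over the carboxylate-like fragment. The forecaster expected C7-O2 to lengthen first, with C4-C10 following in the same transition state. The forecaster pictured one concerted stage through a single transition state, asynchronous but not stepwise. It thought that forming the aromatic ring would make the extrusion facile, and it guessed a figure for the barrier on those grounds. The forecaster reasoned that the two trifluoromethyl groups would raise the barrier a little.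

Now follow the reaction along its path, from the reactant end onward. Two conventions come in here. Barriers are counted from the minimum at the reactant end of the path; unless something else is named they are given in electronic energy, in the gas phase, at B3LYP-D3(BJ)/def2-SVP. Bond orders are Wiberg bond orders in the IAO basis.

Keep your eye on C4-C10 and C7-O2 on the climb: 24% into the stretch of the path in which the bonds change, the electronic energy at B3LYP-D3(BJ)/def2-SVP in the gas phase stands at 14.2 kcal/mol above the minimum at the reactant end of the path; C4-C10 is 1.67 Å long (bond order 0.76), C7-O2 is 1.80 Å long (0.62). Where does the transition state lie? The transition state lies at 37% of the stretch of the path in which the bonds change. How high does it stand? The calculation finds a 22.0 kcal/mol barrier in electronic energy above the minimum at the reactant end of the path at ωB97M-V/def2-TZVP//B3LYP-D3(BJ)/def2-SVP in the gas phase. The path itself has a 16.3 kcal/mol barrier in electronic energy above the minimum at the reactant end of the path at B3LYP-D3(BJ)/def2-SVP in the gas phase. The blind forecast of 26.0 kcal/mol for the barrier in electronic energy above the minimum at the reactant end of the path at B3LYP-D3(BJ)/def2-SVP in the gas phase lies 9.7 kcal/mol over the calculated value. As for its place, the blind forecast that the transition state would be early does not hold: judged by how far the bond changes have come at the transition state, 41% on average (under 40% early, over 60% late), the transition state is central; the per cent of the stretch says where it lies on the way, which is another measure. The blind forecast that the path would run in one stage holds: the path has a single stage.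

Do C4-C10 and C7-O2 change together or one after the other? The forecast that C7-O2 would change before C4-C10 along the path has the numbers leaning in its favour: they put C7-O2 ahead on the climb, though not by enough on every measure for a firm call.

Return to C4-C10 and C7-O2 on the far side of the saddle point: 99% into the stretch of the path in which the bonds change, the electronic energy at B3LYP-D3(BJ)/def2-SVP in the gas phase stands at 21.9 kcal/mol below the minimum at the reactant end of the path; C4-C10 is 2.41 Å long (bond order 0.07), C7-O2 is 2.29 Å long (0.03). The point at 99% of that stretch is not the path's end: its energy stands 33.3 kcal/mol above the minimum at the product end of the path. The calculation gives a reaction energy of -55.2 kcal/mol in electronic energy between the minima at the two ends of the path at B3LYP-D3(BJ)/def2-SVP in the gas phase.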